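We begin at the reactant end of the path, before any bond has started to change. The step as drawn is `COC(=O)[C:6]1=[C:3](C(F)(F)F)[CH2:8][S:1](=O)(=O)[CH2:5]1>>COC(=O)[C:6]([C:3](C(F)(F)F)=[CH2:8])=[CH2:5].O=[S:1]=O`. The step drawn here, read from left to right, is a cheletropic loss of sulfur dioxide from a 3-sulfolene to a diene.

The reactant is a single molecule, built on a five-membered ring of one sulfur atom and four carbon atoms. Going round the ring from the sulfur, S1 is bonded to the methylene carbon C8, C8 to C3, C3 to C6 by the one carbon-carbon double bond of the ring, C6 to the methylene carbon C5, and C5 back to S1. The sulfur S1 also carries two oxygen atoms, each drawn with a double bond.

The ring carbons differ in what they bear. C3 carries the trifluoromethyl group. C6 carries the methyl ester group, attached through its carbonyl carbon. C8 and C5 each carry two hydrogen atoms and no other substituent. The two sides of the ring are therefore different as drawn: the methylene carbon C8 stands next to the carbon with the trifluoromethyl group, and the methylene carbon C5 stands next to the carbon with the ester group.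

Now the bonds. Two bonds break, and both of them are bonds to S1: C8-S1 and C5-S1. No new link between atoms appears, since each carbon-carbon connection of the product is already present in the reactant. What changes along the carbon chain is the bond order. C8-C3 rises to a double bond, C6-C5 rises to a double bond, and C3-C6 drops to a single bond. Every one of these changes lies among the atoms S1, C3, C5, C6 and C8. The ester group and the trifluoromethyl group keep their own bonds as drawn.

At the product end the ring is gone and there are two separate molecules. One is an open chain of four carbon atoms, C8, C3, C6 and C5, with a methylene carbon at each end and a single bond between the two double bonds. Its inner carbons keep their substituents, the trifluoromethyl group on C3 and the methyl ester group on C6. The other molecule is S1 with its two oxygen atoms.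

Counted from the minimum at the reactant end of the path, the energies are electronic, at B3LYP-D3(BJ)/def2-SVP in the gas phase; how far a bond has come is measured by the share made of its change in Wiberg bond order from end to end of the path. 19.7 kcal/mol is the barrier, -1.5 kcal/mol the reaction energy. The saddle point has C8-S1 at 2.40 Å (bond order 0.29) and C5-S1 at 2.27 Å (bond order 0.36). On the mean the two breaking bonds have come 56% of their way at the saddle point; the 408 steps of its class computed alike show a median of 54%, eight of ten between 50% and 58%: this step lies inside that span. Up to a reaction energy of +1.1 kcal/mol, their median, these steps make up the half with the lower reaction energies, with saddle points at a median of 54%; the other half at 55%: within a point of each other: in this class the two halves do not part; this step is of the half with the lower reaction energies. The 87 classes computed alike, cut in three by their median reaction energies: in the most downhill third (-107.9 kcal/mol to -31.5 kcal/mol) the classes' saddle points lie at a median of 27%, in the middle third at 39%, in the third at the uphill end (-9.5 kcal/mol to +39.7 kcal/mol) at 51%; this step's class, at +1.1 kcal/mol, is of the last third; for related steps textbooks know this direction, the more downhill the earlier the saddle point, as the Hammond postulate. Within 4 points of the median of this step's class: there lie eight of ten or more of its steps, and so much a next step of the class has to allow for. A basis as small as def2-SVP describes oxidised sulfur poorly. This step's barrier is better taken from ωB97M-V/def2-TZVP, which on the same geometries gives 33.2 kcal/mol. For steps of this kind ωB97M-V/def2-TZVP puts the reaction energy about 13 kcal/mol higher than B3LYP-D3(BJ)/def2-SVP does, which would make it about +12 kcal/mol for this step. In electronic energy the step is therefore uphill, not downhill. At ωB97M-V/def2-TZVP the median reaction energy for this step's class would be about +14 kcal/mol in place of +1.1 kcal/mol.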